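`CC(C)(C)c1ccc([S@H+:9][SiH2-:5])cc1`

As drawn, S9 bears three groups: a benzene ring with a tert-butyl group para to the sulfur, the hydrogen H9, and Si5, which carries two hydrogens of its own. S9 has a formal positive charge and Si5 a formal negative charge. The step in question is `CC(C)(C)c1ccc([S@H+:9][SiH2-:5])cc1>>CC(C)(C)c1ccc([S:9][SiH3:5])cc1`. The step drawn here, read from left to right, is a shift of a hydrogen from sulfur to silicon in the Lewis adduct of a silylene with a single thiol molecule, the second half of the insertion into the S-H bond, computed in the gas phase.

Comparing the two sides of the drawing, Si5-H9 forms and S9-H9 breaks. The aryl group stays on sulfur, Si5 stays bonded to S9, and the product drawing has no formal charges. How long are the two reacting bonds at the saddle point? The optimised structure has lengths of 1.66 Å for Si5-H9 and 1.62 Å for S9-H9 at the transition state. Those compare with S9-H9 at 1.36 Å at the reactant end of the path and Si5-H9 at 1.49 Å at the product end of the path.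

The charges are IAO charges and the bond orders are of Wiberg's kind, in the IAO basis, at B3LYP-D3(BJ)/def2-SVP. On that footing, how far has each bond come? The saddle point carries Si5-H9 with a bond order of 0.53 at the transition state and S9-H9 with a bond order of 0.44. In the calculation, Si5-H9 has covered 57% of the way to its product bond order, and S9-H9 has covered 56% of the way to its product bond order. At the transition state, Si5-H9 and S9-H9 are about equally far along, and the transition state is central. As for the course of the step, the path has a single stage. What of the link between the two heavy atoms, drawn single on both sides? The saddle point has Si5-S9 with a bond order of 0.72 at the transition state.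

What charges do the two heavy atoms carry? The calculation places Si5 with a charge of -0.06 e at the reactant end of the path and S9 with a charge of 0.23 e. Beside these stand Si5 with a charge of 0.19 e at the transition state and S9 with a charge of 0.00 e.

How high is the climb, and where does the step end? The level is ωB97M-V/def2-TZVP//B3LYP-D3(BJ)/def2-SVP in the gas phase, the energies are given in electronic energy and a barrier is counted from the minimum at the reactant end of the path, unless something else is named. The climb comes out as a 17.3 kcal/mol barrier at ωB97M-V/def2-TZVP//B3LYP-D3(BJ)/def2-SVP in the gas phase, in electronic energy, above the minimum at the reactant end of the path. The step closes with a reaction energy of -47.7 kcal/mol at ωB97M-V/def2-TZVP//B3LYP-D3(BJ)/def2-SVP in the gas phase, in electronic energy, between the minima at the two ends of the path.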